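`[H]/[O+]=[C:5](\CC(C)=O)[NH:1][O-:7]`

One bond has to be made: C5-O7 forms. Nothing is cut on the drawing. I want the structures in front of me, so here is the reactant with its labels, `[H]/[O+]=[C:5](\CC(C)=O)[NH:1][O-:7]`, and here is the product, `CC(=O)C[C:5]1(O)[O:7][NH:1]1`.

I read the reactant. C5 carries a protonated oxygen, drawn with a positive formal charge. C5 also carries a methylene group that leads to the acetyl end. And C5 is bonded to N1. N1 holds one hydrogen and is bonded to O7. O7 is drawn with a negative formal charge.

I read the product. C5 now has a hydroxyl group, the same side chain, N1 and O7. N1 and O7 are still joined. So a ring closes, and I count its members: C5, N1, O7. Three atoms. Both formal charges are gone from the drawing. The acetyl end looks the same on both sides, and I leave it alone.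

The reacting atoms at the transition state form that same ring of three atoms.

Now my questions. How high is the barrier? Where on the path does the transition state lie? How far apart are C5 and O7 at points along the way, and what does the energy do there? Does the path have one stage or several?

I need conventions before any number. On energies, barriers are counted from the minimum at the reactant end of the path; unless something else is named they are given in electronic energy, in the gas phase, at B3LYP-D3(BJ)/def2-SVP. On bonding, bond orders are Wiberg bond orders in the IAO basis and charges are IAO charges.

The height comes up now. For the ring closure the calculation gives a barrier of 37.5 kcal/mol in electronic energy above the minimum at the reactant end of the path at B3LYP-D3(BJ)/def2-SVP in the gas phase. Beside it stands the second treatment on the same geometry, where the calculation gives a barrier of 32.3 kcal/mol in electronic energy above the minimum at the reactant end of the path at ωB97M-V/def2-TZVP//B3LYP-D3(BJ)/def2-SVP in the gas phase.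

Next, the place of the top. According to the calculation, the transition state comes at -6% of the stretch of the path in which the bonds change. In terms of bonding, judged by how far the bond changes have come, the transition state is early.

How many stages? The calculation finds that the path has a single stage.

Now I walk the path from the reactant end. I keep my eye on the gap between the carbon and the charged oxygen. At my opening stop, 26% into the stretch of the path in which the bonds change, the electronic energy at B3LYP-D3(BJ)/def2-SVP in the gas phase stands at 33.2 kcal/mol above the minimum at the reactant end of the path; C5-O7 is 1.87 Å long (bond order 0.50).

I want one marker for the new bond between my stops. By the calculation, C5-O7 reaches half of its change at 43% of the stretch of the path in which the bonds change.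

Then I go on toward the product end. What is left to look at is the closing side of the ring, and the energy that remains above the start. At my closing stop, 95% into the stretch of the path in which the bonds change, the electronic energy at B3LYP-D3(BJ)/def2-SVP in the gas phase stands at 10.6 kcal/mol above the minimum at the reactant end of the path; C5-O7 is 1.44 Å long (bond order 0.86).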